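`C[CH:1]=[C:5]=O.C[CH:9]=[C:3]=O`

A methyl group and a hydrogen sit on C1 and on C9, and a doubly bonded oxygen sits on C5 and on C3, in the reaction `C[CH:1]=[C:5]=O.C[CH:9]=[C:3]=O>>C[C@@H:1]1[C:5](=O)[C@H:9](C)[C:3]1=O`.

As drawn, from left to right, this step is a [2+2] cycloaddition of two ketenes to a cyclobutane-1,3-dione.

What does each molecule bring to the step? The left-hand molecule, `C[CH:1]=[C:5]=O`, has a chain of three atoms joined by two double bonds: C1 is double-bonded to C5, and C5 is double-bonded to its oxygen. C1 carries the methyl group and the hydrogen, while C5 has only C1 and the oxygen as neighbours. The other molecule, `C[CH:9]=[C:3]=O`, has the same constitution, with C9 in the place of C1 and C3 in the place of C5.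

Which new links join the two molecules? C1-C3 forms, joining the methyl-bearing carbon of the left-hand ketene to the oxygen-bearing carbon of its partner. C5-C9 forms as well, joining the oxygen-bearing carbon of the left-hand ketene to the methyl-bearing carbon of its partner. Each ketene therefore uses both carbons of its carbon-carbon double bond.

What becomes of those double bonds? C1-C5 drops to a single bond, and C9-C3 drops to a single bond. The carbon-oxygen double bonds at C5 and at C3 remain as drawn.

What is new in the product? `C[C@@H:1]1[C:5](=O)[C@H:9](C)[C:3]1=O` contains a four-membered carbon ring, running C1, C5, C9, C3. C5 and C3 now each have two ring neighbours and their oxygen. C1 and C9 now each bear two ring neighbours, a methyl group and a hydrogen, and the drawing fixes a configuration at both.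

In this class two molecules meet at the saddle point; level, geometries and harmonic frequencies: B3LYP-D3(BJ)/def2-SVP, gas phase; both barriers count from the separated molecules.

The energy that vibrations keep at absolute zero, the zero-point energy, differs between starting point and saddle point: that difference is added.

A correction of +1.5 kcal/mol leads from 11.3 kcal/mol in electronic energy to 12.8 kcal/mol with zero-point energy.

99 reactions of the class are counted: their median correction is +1.2 kcal/mol, and four of five run from +0.7 kcal/mol to +1.7 kcal/mol.

Among these reactions a correction of +1.2 kcal/mol brought the electronic barrier to the one with zero-point energy, within a margin of 0.5 kcal/mol, in at least four cases in five.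

Here: 11.3 kcal/mol plus 1.2 kcal/mol makes 12.5 kcal/mol, against 12.8 kcal/mol computed: 0.3 kcal/mol apart, inside the margin.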